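Two ring substituents are what the drawing places on the reacting carbons, a phenyl group on one partner and a furan ring on the other: `c1ccc([C:8]#[N+:2][CH2-:5])cc1.c1cc([C:6]#[CH:4])co1>>c1ccc([C:8]2=[N:2][CH2:5][CH:4]=[C:6]2c2ccoc2)cc1`. As drawn, from left to right, this step is a 1,3-dipolar cycloaddition of a nitrile ylide to an alkyne.

In the ylide, the phenyl group stands on C8, which is bonded to the central nitrogen N2. The other carbon on N2 is C5, a methylene end that bears two hydrogens. Formal charges are drawn on this partner, positive on N2 and negative on C5, and the carbon-nitrogen bond on the phenyl side is drawn triple. N2 carries no group beyond its two carbons, and no forming bond ends on it. In the alkyne, C4 is the terminal carbon and bears one hydrogen, while C6 bears the furan ring. The furan ring is joined to C6 through a ring carbon that has no bond to the ring oxygen.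

Two bonds form. C8-C6 forms between the carbon with the phenyl group and the carbon with the furan ring. C5-C4 forms between the methylene end and the terminal carbon of the alkyne. No bond is drawn as broken outright. C6-C4, drawn as the triple bond of the alkyne, is a double bond in the product, and the carbon-nitrogen bond on the phenyl side is drawn double there. C5-N2 is drawn single on both sides of the reaction, and the formal charges of the ylide are absent from the product.

The product is neutral as drawn and holds a five-membered ring made up of C8, N2, C5, C4 and C6, with one nitrogen in it. In that ring, C8 keeps the phenyl group, C6 keeps the furan ring, C4 keeps its hydrogen, and C5 remains a methylene carbon between N2 and C4. The carbons bearing the two rings are direct neighbours in the product, so the phenyl group and the furan ring stand on adjacent ring atoms. Both of these rings pass through the step as drawn with their own bonds unchanged.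

A bond's progress is the share made of its change in Wiberg bond order from end to end of the path; the energies, electronic, in the gas phase, at B3LYP-D3(BJ)/def2-SVP, count from the complex of the two partners. 12.3 kcal/mol is the barrier, -83.2 kcal/mol the reaction energy. The saddle point has C8-C6 at 2.52 Å (bond order 0.17) and C5-C4 at 2.42 Å (bond order 0.23). On the mean the two forming bonds have come 19% of their way at the saddle point; the 207 steps of its class computed alike show a median of 19%, eight of ten between 16% and 20%: this step lies at that median. These steps split at their median reaction energy, -86.8 kcal/mol: the more downhill half has its saddle points at a median of 18%, the other half at 19%: within a point of each other: in this class the two halves do not part; this step is of the less downhill half. Three classes, computed alike and ordered by their median reaction energies, each with that median and, behind it, the median of how far the bonds have come at its saddle points: this step's class, 207 steps: -86.8 kcal/mol, 19%; a 1,3-dipolar cycloaddition of a diazo compound to a nitrile, 61 steps: -9.4 kcal/mol, 33%; a retro-hetero-Diels-Alder loss of sulfur dioxide from a sultine to a diene, 276 steps: +7.3 kcal/mol, 55%. Eight of ten or more of the steps of this step's class keep within 3 points of its median; allow for as much on a next step of the class.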